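In `C#C[C@@H:4]([CH3:3])[CH2:5][C:6]#[N:2]` the carbon C4 carries four different neighbours: an ethynyl group, a hydrogen, the methyl carbon C3 and the methylene carbon C5. C5 in turn is bonded to the cyano carbon C6, whose triple bond ends at N2. One of the methyl hydrogens, H3, is the atom that moves. Counting along the chain from H3 through C3, C4, C5 and C6 to N2 gives six atoms, and at the saddle point the reacting atoms form a ring of six.

The products, `C#C[CH:4]=[CH2:3]` and `[NH:2]=[C:6]=[CH2:5]`, tell which bonds must change. C3-H3 breaks and N2-H3 forms, so the hydrogen passes from the methyl carbon to the nitrogen. C4-C5 breaks, and this cuts the molecule into two fragments. C3-C4 rises to a double bond, next to the untouched ethynyl group. C5-C6 rises to a double bond, while C6-N2 drops to a double bond, so that C6 ends up with a double bond on either side. The whole step is written `C#C[C@@H:4]([CH3:3])[CH2:5][C:6]#[N:2]>>C#C[CH:4]=[CH2:3].[NH:2]=[C:6]=[CH2:5]`.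

The drawn structures say what changes; they say nothing about what it costs. How high is the barrier, and what does the step cost between its two ends? And how does the answer move when the same stationary points are evaluated at other levels?

For what comes next, energies are given in electronic energy at B3LYP-D3(BJ)/def2-SVP in the gas phase, unless something else is named, and a barrier is counted from the minimum at the reactant end of the path. For the climb to the saddle point the calculation gives a barrier of 60.5 kcal/mol in electronic energy above the minimum at the reactant end of the path at B3LYP-D3(BJ)/def2-SVP in the gas phase. Between the ends of the path it gives a reaction energy in electronic energy between the minima at the two ends of the path at B3LYP-D3(BJ)/def2-SVP in the gas phase that comes to 41.9 kcal/mol.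

The nearest relative of this level is the one that leaves out the dispersion term. There the calculation gives a barrier of 61.2 kcal/mol in electronic energy above the minimum at the reactant end of the path at B3LYP/def2-SVP//B3LYP-D3(BJ)/def2-SVP in the gas phase, along with a reaction energy in electronic energy between the minima at the two ends of the path at B3LYP/def2-SVP//B3LYP-D3(BJ)/def2-SVP in the gas phase that comes to 40.5 kcal/mol. As for the term itself, at B3LYP-D3(BJ)/def2-SVP, in electronic energy, the D3(BJ) dispersion term moves the barrier, counted from the minimum at the reactant end of the path, by 0.7 kcal/mol, which counts as about the same.

The next level in turn yields a barrier of 68.4 kcal/mol in electronic energy above the minimum at the reactant end of the path at M06-2X/def2-TZVP//B3LYP-D3(BJ)/def2-SVP in the gas phase. Set against the geometry's own level, in electronic energy in the gas phase, the change from B3LYP-D3(BJ)/def2-SVP to M06-2X/def2-TZVP//B3LYP-D3(BJ)/def2-SVP raises the barrier, counted from the minimum at the reactant end of the path, by 7.9 kcal/mol. The accompanying result for the two ends is a reaction energy in electronic energy between the minima at the two ends of the path at M06-2X/def2-TZVP//B3LYP-D3(BJ)/def2-SVP in the gas phase that comes to 44.8 kcal/mol.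

The remaining level gives a barrier of 70.1 kcal/mol in electronic energy above the minimum at the reactant end of the path at ωB97M-V/def2-TZVP//B3LYP-D3(BJ)/def2-SVP in the gas phase. Its result for the two ends is a reaction energy in electronic energy between the minima at the two ends of the path at ωB97M-V/def2-TZVP//B3LYP-D3(BJ)/def2-SVP in the gas phase that comes to 45.5 kcal/mol. For this one saddle point, in electronic energy in the gas phase, the change from B3LYP-D3(BJ)/def2-SVP to ωB97M-V/def2-TZVP//B3LYP-D3(BJ)/def2-SVP raises the barrier, counted from the minimum at the reactant end of the path, by 9.6 kcal/mol.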